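`C[S@:6]([CH2:4][C:2](Cl)=[CH2:1])=[O:5]`

What is the barrier of this step, and which number is meant when a barrier is quoted? Sulfur S6 carries a methyl group, the oxygen O5 and the methylene carbon C4. C4 is joined to C2, which bears the chlorine, and C2 is joined by a double bond to the methylene end C1. The reaction as drawn is `C[S@:6]([CH2:4][C:2](Cl)=[CH2:1])=[O:5]>>C[S:6][O:5][CH2:1][C:2](Cl)=[CH2:4]`. The step drawn here, read from left to right, is a [2,3]-sigmatropic rearrangement of an allylic sulfoxide or selenoxide (the Mislow-Evans type). The bond C1-O5 forms and C4-S6 breaks, while C2-C4 rises to a double bond, C1-C2 drops to a single bond and S6-O5 drops to a single bond. At the transition state the reacting atoms form a ring of five atoms.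

From these structures the forecaster pictured one concerted, cyclic shift with no separation of charges. The forecaster reasoned that no bond would be fully broken before the new one began, so the climb should stay accessible. The forecaster thought that the nucleophilic oxygen on sulfur and the weak allylic carbon-sulfur bond would help the shift along. It argued that the chlorine on C2 would lower the barrier slightly. The forecaster reasoned that the gain in the carbon-oxygen bond would fail to pay for the lost double-bond character of the sulfur-oxygen bond. It concluded that the product would lie above the reactant.

For the energies, here the level is ωB97M-V/def2-TZVP//B3LYP-D3(BJ)/def2-SVP in the gas phase, energies are told in electronic energy and a barrier is measured from the reactant at its lowest located minimum, save where something else is named. The saddle point carries a 26.9 kcal/mol barrier at ωB97M-V/def2-TZVP//B3LYP-D3(BJ)/def2-SVP in the gas phase, in electronic energy, above the reactant at its lowest located minimum. The blind forecast of 22.0 kcal/mol for the barrier in electronic energy above the reactant at its lowest located minimum at ωB97M-V/def2-TZVP//B3LYP-D3(BJ)/def2-SVP in the gas phase came out 4.9 kcal/mol too low.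

The kind of energy is the next matter. With zero-point energy the count comes to a 26.1 kcal/mol barrier at ωB97M-V/def2-TZVP//B3LYP-D3(BJ)/def2-SVP in the gas phase, in electronic energy with zero-point energy, above the reactant at its lowest located minimum. Enthalpy comes next, at a 25.8 kcal/mol barrier at ωB97M-V/def2-TZVP//B3LYP-D3(BJ)/def2-SVP in the gas phase, in enthalpy, above the reactant at its lowest located minimum. The free energy of activation is the free energy of the saddle point minus that of the reactant, the quantity that enters the rate of the step. Its harmonic form stands at a 26.7 kcal/mol barrier at ωB97M-V/def2-TZVP//B3LYP-D3(BJ)/def2-SVP in the gas phase, in free energy (harmonic, 1 atm), above the reactant at its lowest located minimum. Going from electronic energy to free energy (harmonic, 1 atm) at B3LYP-D3(BJ)/def2-SVP in the gas phase moves the barrier, counted from the reactant at its lowest located minimum, by 0.2 kcal/mol: the two values count as about the same. Treating the low modes after Grimme gives a 26.4 kcal/mol barrier at ωB97M-V/def2-TZVP//B3LYP-D3(BJ)/def2-SVP in the gas phase, in free energy (low modes after Grimme, 1 atm), above the reactant at its lowest located minimum. A change of standard state brings a 26.7 kcal/mol barrier at ωB97M-V/def2-TZVP//B3LYP-D3(BJ)/def2-SVP in the gas phase, in free energy (harmonic, 1 M), above the reactant at its lowest located minimum and a 26.4 kcal/mol barrier at ωB97M-V/def2-TZVP//B3LYP-D3(BJ)/def2-SVP in the gas phase, in free energy (low modes after Grimme, 1 M), above the reactant at its lowest located minimum.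

What remains is the starting point of the count. The path itself has a reactant end, and from there the calculation gives a 26.9 kcal/mol barrier at ωB97M-V/def2-TZVP//B3LYP-D3(BJ)/def2-SVP in the gas phase, in electronic energy, above the minimum at the reactant end of the path.

Last comes where the step leads. The step has a 1.0 kcal/mol reaction energy at ωB97M-V/def2-TZVP//B3LYP-D3(BJ)/def2-SVP in the gas phase, in electronic energy, between the minima at the two ends of the path. It also has a 1.0 kcal/mol reaction energy at ωB97M-V/def2-TZVP//B3LYP-D3(BJ)/def2-SVP in the gas phase, in electronic energy, between the reactant and the product, each at its lowest located minimum. The path shows a -9.3 kcal/mol reaction energy at B3LYP-D3(BJ)/def2-SVP in the gas phase, in electronic energy, between the minima at the two ends of the path. The blind forecast of 5.0 kcal/mol for the reaction energy in electronic energy between the reactant and the product, each at its lowest located minimum at ωB97M-V/def2-TZVP//B3LYP-D3(BJ)/def2-SVP in the gas phase came out 4.0 kcal/mol too high.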